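Look at the step as drawn, and begin with the neighbours of the reacting atoms: `Cc1cc(C#N)cnc1C(=O)N(C[CH:5]=[CH2:4])c1nc([C@@]2(C)N=C(N)C(C)(C)[S@@]3(=O)=NCC[C@@H]23)c(F)c[c:2]1>>Cc1cc(C#N)cnc1C(=O)N1C[C@H:5]([CH2:4])[c:2]2cc(F)c([C@@]3(C)N=C(N)C(C)(C)[S@@]4(=O)=NCC[C@@H]34)nc21`. You see that C2 is the pyridine ring carbon that carries the radical. One of its ring neighbours bears the amide nitrogen. The other bears a hydrogen, and the carbon beyond that one bears the fluorine. The amide nitrogen also carries the allyl group through a methylene group, so C5 is the inner alkene carbon and C4 the terminal methylene end. The third substituent on that nitrogen is an acyl group, and its carbonyl stands on a second pyridine ring with methyl and cyano groups.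

Which bonds have to change? C5-C2 forms, and C4-C5 becomes single. In the product, C4 is a methylene carbon that carries the radical and is bonded to C5. As drawn, the step is a closure of a five-membered ring by an aryl radical at an allyl group.

So what do you want to ask? How long is the forming bond at the saddle point? How much does the alkene bond stretch there? For the alkene, you begin with a C4-C5 distance of 1.32 Å at the reactant end of the path. The transition state has C5-C2 measuring 2.39 Å in the transition structure and a C4-C5 distance of 1.34 Å at the saddle point. Compare those with C5-C2 at 1.51 Å at the end of the path and a C4-C5 distance of 1.49 Å at the product end.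

Now, how high is the climb? For the energies, values are gas-phase free energy (1 atm, 298 K, low modes after Grimme), counted from the reactant-side minimum. Coordinates and energies rest on OrbMol v2 (a neural network potential). The calculation finds a 6.6 kcal/mol barrier for this step. And where does the step come out? It comes with a reaction energy of -33.2 kcal/mol, from start to end of the path. The path started from one starting conformer. The potential mimics ωB97M-V in def2-TZVPD.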